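The forecaster thought at once of two methylene ends closing onto a carbonyl on seeing `C1C[C:6](=[CH2:8])[C:3]1=[CH2:7].CCC[CH:1]=[O:9]>>CCC[C@@H:1]1[CH2:7][C:3]2=[C:6](CC2)[CH2:8][O:9]1`. As drawn, from left to right, this step is a hetero-Diels-Alder reaction of a diene with a heterodienophile. Partner A is `[CH2:7]=[C:3]1CC[C:6]1=[CH2:8]`, which bears C3, C6, C7 and C8, and partner B is `CCC[CH:1]=[O:9]`, which bears C1 and O9.

What do the drawings show? In partner A, C3 and C6 are neighbours in a four-membered ring, and each carries an exocyclic methylene: C7 on C3, C8 on C6. Partner B has a carbonyl group, C1 double-bonded to O9, with a propyl chain on C1. Two bonds form, C7-C1 and C8-O9, and the product holds a six-membered ring of C1, C7, C3, C6, C8 and O9. In that ring C3-C6 rises to a double bond, while C7-C3 and C6-C8 drop to single bonds. C1-O9 drops to a single bond as well.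

How high should the climb be? The forecaster reasoned that the four-membered ring would keep the diene in the arrangement it needs, at no conformational cost. It reasoned that a locked diene should keep the barrier from becoming prohibitive. The aldehyde was thought to be a poor partner with no activating group. The forecaster expected these two influences to pull against each other and settled on a figure from them.

How far apart should the reacting atoms stand at the saddle point? The forecaster reasoned that C1 would be the electrophilic end of the carbonyl and that the terminal diene carbon would be nucleophilic. It reasoned that the carbon-carbon bond should be the more advanced of the two. The forecaster thought oxygen would be less willing to begin bonding. It expected the carbon-oxygen bond to be the shorter one in the product, and it expected the C8-O9 distance at the saddle point to sit well above the C7-C1 distance.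

Where on the path should the saddle point stand? The forecaster concluded that both bonds would still be a good way from their final lengths, and that the transition state would be central.

The calculation can now speak to the climb. Unless something else is named, barriers are counted from the separated molecules and given in electronic energy, in the gas phase, at ωB97M-V/def2-TZVP//B3LYP-D3(BJ)/def2-SVP. The saddle point carries a single imaginary frequency of 574i cm-1, and along the path the bonds change in one stage. A first figure is a barrier of 21.7 kcal/mol above the separated molecules, in electronic energy at B3LYP-D3(BJ)/def2-SVP in the gas phase. Split by partner, the 26.5 kcal/mol of electronic energy to distort partner A, the 18.2 kcal/mol of electronic energy to distort partner B and the electronic interaction energy of -23.0 kcal/mol between them add up to the barrier of 21.7 kcal/mol in electronic energy above the separated molecules at B3LYP-D3(BJ)/def2-SVP in the gas phase. The reference figure is a barrier of 26.7 kcal/mol above the separated molecules, in electronic energy at ωB97M-V/def2-TZVP//B3LYP-D3(BJ)/def2-SVP in the gas phase. The blind forecast of 24.0 kcal/mol for the barrier in electronic energy above the separated molecules at ωB97M-V/def2-TZVP//B3LYP-D3(BJ)/def2-SVP in the gas phase turned out 2.7 kcal/mol too low.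

What of the distances? The optimised structure has C7-C1 measuring 1.99 Å at the transition state. The forecast of 2.05 Å for C7-C1 turned out 0.06 Å too long, which counts as a hit. On the oxygen side the same structure has C8-O9 measuring 2.04 Å. The forecast of 2.32 Å for C8-O9 turned out 0.28 Å too long. The path ends with C7-C1 measuring 1.55 Å at the product end of the path and C8-O9 measuring 1.42 Å.

Now the position of the saddle point on the path. The charges are IAO charges and the bond orders are of Wiberg's kind, in the IAO basis, at B3LYP-D3(BJ)/def2-SVP. There the calculation has a C7-C1 bond order of 0.51 at the transition state and a C8-O9 bond order of 0.36. C7-C1 has made 52% of its change in bond order, and C8-O9 has made 37% of its change in bond order. The two forming bonds have made 45% of their change in bond order on average. The blind forecast that the transition state would be central holds: the saddle point is central.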